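How high is the barrier of the step `N#C/[CH:2]=[CH:3]/[CH2:8][B:1](F)F>>N#C[C@@H:2]([CH:3]=[CH2:8])[B:1](F)F`, and what does its transition state look like?

The forecaster pictured a compact cyclic transition state with boron bridging C2 and C8. The step drawn here, read from left to right, is a 1,3-borotropic shift of an allylboron compound. Read from the drawing, the reactant has B1 with its two fluorines on the methylene carbon C8, C8 is joined to C3, C3 is double-bonded to C2, and C2 carries the cyano group. In the product B1 stands on C2, next to the cyano group, and C3 and C8 make up the terminal alkene. So B1-C2 forms, B1-C8 breaks, C3-C2 drops to a single bond and C8-C3 rises to a double bond.

The forecaster reasoned that the two fluorines would donate lone-pair density into the empty p orbital of boron. It thought this would make boron a weaker acceptor and raise the cost of the bridged structure. It expected the cyano group on C2 to make that carbon a poorer partner for the approaching boron, and that effect should also push the barrier up. For the geometry, the forecaster expected both boron-carbon distances to be stretched and of similar length. It reasoned that the carbon bearing the cyano group would resist the incoming boron, so the new bond should be somewhat more developed than in a perfectly symmetric case. The forecaster concluded that the transition state should be central, with the forming B1-C2 a little shorter than the breaking B1-C8.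

The height of the climb comes first. What follows is electronic energy at PBE0-D3(BJ)/def2-TZVP on geometries from B3LYP-D3(BJ)/def2-SVP in the gas phase wherever nothing else is named, with each barrier counted from the minimum at the reactant end of the path. The calculation locates a saddle point with a single imaginary frequency of 497i cm-1. In the calculation, on the geometries optimised at B3LYP-D3(BJ)/def2-SVP, the saddle point's and those of the minima on both sides, the barrier in electronic energy above the minimum at the reactant end of the path in the gas phase comes to 34.3 kcal/mol at B3LYP-D3(BJ)/def2-SVP, 33.7 kcal/mol at ωB97M-V/def2-TZVP, 34.4 kcal/mol at ωB97X-D/6-311+G(d,p), 32.6 kcal/mol at ωB97X-D/def2-SVP and 31.8 kcal/mol at PBE0-D3(BJ)/def2-TZVP. The blind forecast of 24.0 kcal/mol for the barrier in electronic energy above the minimum at the reactant end of the path at PBE0-D3(BJ)/def2-TZVP//B3LYP-D3(BJ)/def2-SVP in the gas phase came out 7.8 kcal/mol too low. The step as drawn carries a 7.1 kcal/mol reaction energy in electronic energy between the minima at the two ends of the path at PBE0-D3(BJ)/def2-TZVP//B3LYP-D3(BJ)/def2-SVP in the gas phase.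

Now the geometry of the two boron-carbon bonds. The optimised reactant has B1-C8 measuring 1.57 Å at the reactant end of the path. The saddle point has B1-C8 measuring 1.86 Å at the transition state. The forecast of 2.15 Å for B1-C8 came out 0.29 Å too long. The new bond appears in the saddle point with B1-C2 measuring 1.87 Å. The forecast of 2.08 Å for B1-C2 came out 0.21 Å too long. The optimised product has B1-C2 measuring 1.59 Å at the product end of the path.

Next comes the bonding at the saddle point. The charges are IAO charges and the bond orders are of Wiberg's kind, in the IAO basis, at B3LYP-D3(BJ)/def2-SVP. The two bonds to boron show a bond order of 0.48 for B1-C2 at the transition state and a bond order of 0.49 for B1-C8. The carbon chain shows a bond order of 1.33 for C8-C3 and a bond order of 1.21 for C3-C2. For the charges, the calculation pairs B1 with a charge of 0.75 e at the reactant end of the path with B1 with a charge of 0.70 e at the transition state. The methylene end pairs C8 with a charge of -0.44 e at the reactant end of the path with C8 with a charge of -0.34 e at the transition state. The carbon bearing the cyano group pairs C2 with a charge of -0.19 e at the reactant end of the path with C2 with a charge of -0.27 e at the transition state. In the motion across the saddle point, B1-C2 makes up 51% of the stretching of the two forming and breaking bonds in the imaginary mode, and B1-C8 makes up 49% of the stretching of the two forming and breaking bonds in the imaginary mode. B1-C2 stands at 53% of its change in bond order at the transition state, and B1-C8 stands at 51% of its change in bond order. On average the two forming and breaking bonds stand at 52% of their change in bond order, with a synchronicity of 0.98 at the transition state. As to the position of the saddle point along the path, the blind forecast that the transition state would be central holds: the transition state is central.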